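We have two bonds to make in `CS(=O)(=O)[C:4]([CH:2]=[CH2:3])=[CH2:5].Clc1ccccc1[CH:7]=[O:8]>>CS(=O)(=O)[C:4]1=[CH:2][CH2:3][C@@H:7](c2ccccc2Cl)[O:8][CH2:5]1`: C3-C7 and C5-O8. Nothing breaks outright as drawn. C7-O8 drops to a single bond. C3-C2 drops to a single bond, and C4-C5 drops to a single bond as well, while C2-C4 rises to a double bond. The methylsulfonyl group stands on C4, and the chlorophenyl ring stands on C7. The ring of the product holds six atoms: C2, C3, C4, C5, C7 and O8.

As drawn, from left to right, this step is a hetero-Diels-Alder reaction of a diene with a heterodienophile.

At the saddle point the reacting atoms form a ring of six atoms, and the shape is endo. We take that saddle point and the minima on both sides as optimised at B3LYP-D3(BJ)/def2-SVP in the gas phase; every other level on our board is a single point on those structures. How high does the saddle point stand above the separated molecules? How far do the numbers differ from level to level? And what reaction energy goes with each of them?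

The level is B3LYP-D3(BJ)/def2-SVP in the gas phase, the energies are given in electronic energy and a barrier is counted from the separated molecules, unless something else is named.

The calculation opens with a barrier that comes to 10.8 kcal/mol above the separated molecules, in electronic energy at B3LYP-D3(BJ)/def2-SVP in the gas phase. On the board next to it goes a barrier that comes to 24.4 kcal/mol above the separated molecules, in electronic energy at B3LYP/6-31G(d)//B3LYP-D3(BJ)/def2-SVP in the gas phase. Beneath that we write a barrier that comes to 12.0 kcal/mol above the separated molecules, in electronic energy at B3LYP-D3(BJ)/6-31G(d)//B3LYP-D3(BJ)/def2-SVP in the gas phase. Another name on our list brings a barrier that comes to 17.5 kcal/mol above the separated molecules, in electronic energy at M06-2X/def2-TZVP//B3LYP-D3(BJ)/def2-SVP in the gas phase. The final entry is a barrier that comes to 13.2 kcal/mol above the separated molecules, in electronic energy at PBE0-D3(BJ)/def2-TZVP//B3LYP-D3(BJ)/def2-SVP in the gas phase.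

Now we turn to the product side, in the same sequence. We begin with a -27.0 kcal/mol reaction energy between the separate, relaxed molecules of the two sides, in electronic energy at B3LYP-D3(BJ)/def2-SVP in the gas phase. The second entry here is a -20.2 kcal/mol reaction energy between the separate, relaxed molecules of the two sides, in electronic energy at B3LYP/6-31G(d)//B3LYP-D3(BJ)/def2-SVP in the gas phase. Under it we note a -26.6 kcal/mol reaction energy between the separate, relaxed molecules of the two sides, in electronic energy at B3LYP-D3(BJ)/6-31G(d)//B3LYP-D3(BJ)/def2-SVP in the gas phase. The fourth entry is a -29.2 kcal/mol reaction energy between the separate, relaxed molecules of the two sides, in electronic energy at M06-2X/def2-TZVP//B3LYP-D3(BJ)/def2-SVP in the gas phase. We close this column with a -31.9 kcal/mol reaction energy between the separate, relaxed molecules of the two sides, in electronic energy at PBE0-D3(BJ)/def2-TZVP//B3LYP-D3(BJ)/def2-SVP in the gas phase.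

Back to the saddle point, then, and a new column for the differences, each taken against the level that gave us the structures.

In the first line of that column, set against B3LYP-D3(BJ)/def2-SVP, B3LYP/6-31G(d)//B3LYP-D3(BJ)/def2-SVP raises the barrier, counted from the separated molecules, by 13.6 kcal/mol; both barriers are in electronic energy in the gas phase. In the second line, set against B3LYP-D3(BJ)/def2-SVP, B3LYP-D3(BJ)/6-31G(d)//B3LYP-D3(BJ)/def2-SVP raises the barrier, counted from the separated molecules, by 1.2 kcal/mol; both barriers are in electronic energy in the gas phase. In the third line, set against B3LYP-D3(BJ)/def2-SVP, M06-2X/def2-TZVP//B3LYP-D3(BJ)/def2-SVP raises the barrier, counted from the separated molecules, by 6.7 kcal/mol; both barriers are in electronic energy in the gas phase. And in the fourth line, set against B3LYP-D3(BJ)/def2-SVP, PBE0-D3(BJ)/def2-TZVP//B3LYP-D3(BJ)/def2-SVP raises the barrier, counted from the separated molecules, by 2.4 kcal/mol; both barriers are in electronic energy in the gas phase.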